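Here are the bonds to make and break in `CC(C)(C)[C@@H:3]1[C:9](=O)[CH:2]=[C:8]1Cl>>CC(C)(C)/[CH:3]=[C:8](/Cl)[CH:2]=[C:9]=O`. C9-C3 breaks, and it is the one bond in this step that goes outright. Nothing new is joined: every pair of atoms bonded in the product is already bonded in the reactant. The rest is a reshuffle of bond orders along the same carbon chain. C9-C2 rises to a double bond, C8-C3 rises to a double bond, and C2-C8 drops to a single bond.

As a synthetic chemist I read the left side as a cyclobutenone: a four-membered ring of carbons, with C9 the carbonyl carbon, C2 bearing a hydrogen, C8 bearing the chlorine, and C3 bearing a hydrogen and the tert-butyl group. C3 and C9 are neighbours in that ring, so cutting them apart leaves an open chain running C3, C8, C2, C9, with the oxygen at the C9 end. The right side is a vinylketene: C9 ends up double-bonded to both C2 and its oxygen, and that is the ketene unit. The double bond between C3 and C8 carries the tert-butyl group on C3 and the chlorine on C8, on opposite sides as drawn. C3 is a stereocentre in the ring as drawn, and that stereocentre is gone in the product. The chlorine stays on C8, the oxygen stays on C9, and neither hydrogen moves.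

Two curved arrows are enough: the electron pair of C9-C3 swings in between C3 and C8, and the pair of the ring double bond swings in between C2 and C9. How high is the barrier to opening this ring?

Energies are electronic, at B3LYP-D3(BJ)/def2-SVP; the barrier is counted from the minimum at the reactant end of the path; each number in a solvent rests on single points at the gas-phase geometries and is set against the gas phase; 0.5 kcal/mol or less counts as about the same. For breaking C9-C3 the calculation gives a barrier of 28.5 kcal/mol in the gas phase. Acetonitrile raises the barrier by 1.4 kcal/mol in the conductor-like model and raises it by 1.2 kcal/mol in SMD. Toluene raises the barrier by 0.7 kcal/mol in the conductor-like model and raises it by 0.7 kcal/mol in SMD. Acetonitrile leaves the barrier 0.7 kcal/mol above where toluene leaves it, both in the conductor-like model. Charges are IAO charges. The labelled atoms are the four ring carbons as drawn, C2, C3, C8 and C9: C9-C3 breaks, C9-C2 and C8-C3 each rise to a double bond, and C2-C8 drops to a single bond. The labelled atoms bear 0.19 e more charge, whatever its sign, at the transition state than at the reactant end of the path. In every 100 steps computed alike whose labelled atoms bear over 0.10 e more charge, signs aside, at the transition state, acetonitrile in the conductor-like model lowers the barrier in 64, raises it in 16 and leaves it about the same in 20: this step belongs to the 16 with the higher barrier; in SMD acetonitrile raises this step's barrier.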